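I start with the drawing: `C[C:3]1=[CH:6][CH:1]=[CH:2]C1.CC(=O)OC[CH:9]=[O:5]>>CC(=O)OC[C@H:9]1[C@:3]2(C)C[C@@H:2]([CH:1]=[CH:6]2)[O:5]1`. C3 carries a methyl group and sits in the ring of the diene. That ring has five atoms. C2 carries one hydrogen and stands next to the ring methylene, which also joins C3. So the two ends of the diene differ: C3 has the methyl group, C2 has none. On the other partner, C9 carries one hydrogen and the acetoxymethyl group. O5 carries nothing and is double-bonded to C9.

I compare the two sides. C3-C9 forms. C2-O5 forms. C6-C1 rises to a double bond. C3-C6 and C1-C2 each drop to a single bond, and C9-O5 drops to a single bond. The step drawn here, read from left to right, is a hetero-Diels-Alder reaction of a diene with a heterodienophile.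

Now I fix the geometry. The saddle point and the minima on both sides were optimised at B3LYP-D3(BJ)/def2-SVP in the gas phase. At the saddle point the reacting atoms form a ring of six atoms, and the transition state is endo, with acetoxymethyl as the reference group. Every other level is a single point on those geometries.

I have two open questions. How high is this barrier? How far does the number differ from level to level?

From here on, unless the sentence names something else, read every energy as electronic energy at B3LYP-D3(BJ)/def2-SVP in the gas phase and every barrier as measured from the separated molecules.

I take the shifts before the barriers. Set against B3LYP-D3(BJ)/def2-SVP, B3LYP-D3(BJ)/6-31G(d)//B3LYP-D3(BJ)/def2-SVP lowers the barrier, counted from the separated molecules, by 1.4 kcal/mol; both barriers are in electronic energy in the gas phase.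

I move on to the other shift. Set against B3LYP-D3(BJ)/def2-SVP, M06-2X/def2-TZVP//B3LYP-D3(BJ)/def2-SVP raises the barrier, counted from the separated molecules, by 3.9 kcal/mol; both barriers are in electronic energy in the gas phase.

Now the barriers themselves, starting from the geometry's own level and keeping the same order. One set of structures, the saddle point and the minima on both sides as optimised at B3LYP-D3(BJ)/def2-SVP, gives a barrier in electronic energy above the separated molecules in the gas phase of 15.6 kcal/mol at B3LYP-D3(BJ)/def2-SVP, 14.2 kcal/mol at B3LYP-D3(BJ)/6-31G(d) and 19.5 kcal/mol at M06-2X/def2-TZVP.

That leaves the two ends of the step, and I ask the same question of them. How does the product side stand against the separate reactants at each level? The calculation gives a reaction energy of -11.1 kcal/mol at B3LYP-D3(BJ)/def2-SVP in the gas phase, in electronic energy, between the separate, relaxed molecules of the two sides. Next comes a reaction energy of -12.1 kcal/mol at B3LYP-D3(BJ)/6-31G(d)//B3LYP-D3(BJ)/def2-SVP in the gas phase, in electronic energy, between the separate, relaxed molecules of the two sides. The third level gives a reaction energy of -11.8 kcal/mol at M06-2X/def2-TZVP//B3LYP-D3(BJ)/def2-SVP in the gas phase, in electronic energy, between the separate, relaxed molecules of the two sides.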